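`C[S:6](C)=O.O=[N+]([O-])c1ccc([C:4](=[O:7])[O:5][OH:3])cc1`

Two bonds to make, S6-O3 and H3-O7. Two bonds to break, O3-H3 and O3-O5. Here is the reaction I am working on: `C[S:6](C)=O.O=[N+]([O-])c1ccc([C:4](=[O:7])[O:5][OH:3])cc1>>C[S:6](C)(=O)=[O:3].O=[N+]([O-])c1ccc([C:4]([OH:7])=[O:5])cc1`. As drawn, from left to right, this step is an oxidation of a sulfoxide to a sulfone by a peracid.

I read the partners now. The sulfoxide `C[S:6](C)=O` has S6 joined to two methyl groups and, by a double bond, to one oxygen. The peracid `[O:7]=[C:4]([O:5][OH:3])c1ccc([N+](=O)[O-])cc1` has a benzene ring that bears a nitro group and, para to it, C4. C4 holds O7 by a double bond and O5 by a single bond. O5 is joined to O3, and O3 carries H3. So O3 leaves O5 and ends up on S6, as the second oxygen of the sulfone. H3 leaves O3 and ends up on O7. That leaves a carboxylic acid, `[O:5]=[C:4]([OH:7])c1ccc([N+](=O)[O-])cc1`. In it C4-O7 drops to a single bond and O5-C4 rises to a double bond. I follow the step from the reactant end.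

I need a convention before any number. Unless something else is named, an energy here is an electronic energy at B3LYP-D3(BJ)/def2-SVP in the gas phase, and a barrier is counted from the complex of the two partners. The bond orders are of Wiberg's kind, in the IAO basis and the charges are IAO charges.

I look at O3 now, with its three bonds in play: S6-O3, O3-O5 and O3-H3. At 3% of the stretch of the path in which the bonds change the electronic energy at B3LYP-D3(BJ)/def2-SVP in the gas phase is 6.1 kcal/mol above the complex of the two partners, with S6-O3 at 2.43 Å (bond order 0.09), H3-O7 at 1.76 Å (0.10), O3-H3 at 0.99 Å (0.75), O3-O5 at 1.48 Å (0.88).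

Where does the transition state lie? The transition state comes at 35% of the stretch of the path in which the bonds change. How high is it? The calculation gives a barrier in electronic energy above the complex of the two partners at B3LYP-D3(BJ)/def2-SVP in the gas phase that comes to 10.8 kcal/mol. Beside it I put a barrier in electronic energy above the complex of the two partners at ωB97M-V/def2-TZVP//B3LYP-D3(BJ)/def2-SVP in the gas phase that comes to 18.9 kcal/mol.

How far have the bonds come there? Judged by how far the bond changes have come at the transition state, 22% on average (under 40% early, over 60% late), the transition state is early; the per cent of the stretch says where it lies on the way, which is another measure. Between O3-O5 and S6-O3, which has come further at that point? O3-O5 is further along than S6-O3 at the transition state. And O3-O5 against O3-H3? O3-O5 is further along than O3-H3 at the transition state.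

Now the whole path. Do the bonds change together or one after the other? Along the path S6-O3 lags behind O3-O5. And O3-H3 against S6-O3? Along the path O3-H3 lags behind S6-O3. What do H3-O7 and O3-H3 do? Along the path H3-O7 and O3-H3 change together. Where along the stretch does each bond reach the midpoint of its change? O3-O5 reaches half of its change at 39% of the stretch of the path in which the bonds change, and S6-O3 reaches half of its change at 59% of that stretch. H3-O7 reaches half of its change at 88% of that stretch, and O3-H3 reaches half of its change at 89% of that stretch. Along the path the bonds change in one stage.

I turn to H3, between O3 and O7, and read H3-O7 and O3-H3 once more. At 99% of the stretch of the path in which the bonds change the electronic energy at B3LYP-D3(BJ)/def2-SVP in the gas phase is 31.4 kcal/mol below the complex of the two partners, with S6-O3 at 1.62 Å (bond order 0.99), H3-O7 at 1.09 Å (0.64), O3-H3 at 1.54 Å (0.20), O3-O5 at 2.31 Å (0.02). At 99% of that stretch the path is not yet at its end: the energy there lies 37.5 kcal/mol above the minimum at the product end of the path. The calculation assigns the step a -68.9 kcal/mol reaction energy in electronic energy between the minima at the two ends of the path at B3LYP-D3(BJ)/def2-SVP in the gas phase. A basis as small as def2-SVP describes oxidised sulfur poorly. B3LYP-D3(BJ)/def2-SVP puts this step's reaction energy too high: on the same geometries ωB97M-V/def2-TZVP gives -82.9 kcal/mol.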